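`C[BH-:4](C)[O+:8]=[CH:2]Cc1cccc(C(F)(F)F)c1`

I start with the drawing. B4 carries two methyl groups and the hydrogen H4, and it is bound to O8. O8 is drawn with a double bond to C2. C2 carries its own hydrogen and a methylene group, and that methylene leads to a benzene ring with a trifluoromethyl group in the meta position. The formal charges are minus on B4 and plus on O8.

Here is the step: `C[BH-:4](C)[O+:8]=[CH:2]Cc1cccc(C(F)(F)F)c1>>C[B:4](C)[O:8][CH2:2]Cc1cccc(C(F)(F)F)c1`

As drawn, from left to right, this step is a hydride shift from boron to carbon in the Lewis adduct of a borane and a carbonyl compound.

I read the bonds off both sides. B4-H4 breaks. H4-C2 forms. C2-O8 drops to a single bond. Both formal charges are gone on the right.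

Now the structures behind the energies. The saddle point and the minima on both sides were optimised at B3LYP-D3(BJ)/def2-SVP. Every other level here is a single point on those geometries. Three questions are open. How high is the barrier at each level? What is the reaction energy at each level? How far does each barrier lie from the one at the geometry's own level?

I fix the convention: the level is B3LYP-D3(BJ)/def2-SVP in the gas phase and the energies are given in electronic energy, unless something else is named; a barrier is counted from the reactant at its lowest located minimum. The step starts from an 11.3 kcal/mol barrier in electronic energy above the reactant at its lowest located minimum at B3LYP-D3(BJ)/def2-SVP in the gas phase.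

I take the other levels by name, one functional after another, one basis set after another. The first single point gives a 13.0 kcal/mol barrier in electronic energy above the reactant at its lowest located minimum at B3LYP/6-31G(d)//B3LYP-D3(BJ)/def2-SVP in the gas phase. The next name carries an 11.5 kcal/mol barrier in electronic energy above the reactant at its lowest located minimum at M06-2X/6-31G(d)//B3LYP-D3(BJ)/def2-SVP in the gas phase. Its partner in the same name, with the other basis set, gives a 10.6 kcal/mol barrier in electronic energy above the reactant at its lowest located minimum at M06-2X/def2-TZVP//B3LYP-D3(BJ)/def2-SVP in the gas phase. The third name brings a 10.2 kcal/mol barrier in electronic energy above the reactant at its lowest located minimum at PBE0-D3(BJ)/def2-SVP//B3LYP-D3(BJ)/def2-SVP in the gas phase. I close the barriers with a 9.5 kcal/mol barrier in electronic energy above the reactant at its lowest located minimum at PBE0-D3(BJ)/def2-TZVP//B3LYP-D3(BJ)/def2-SVP in the gas phase.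

Now the two ends of the path, with the former H4 on C2 in the product. I keep the same order. The geometry's own level has a reaction energy in electronic energy between the separate, relaxed molecules of the two sides at B3LYP-D3(BJ)/def2-SVP in the gas phase that comes to -48.8 kcal/mol. The first single point has a reaction energy in electronic energy between the separate, relaxed molecules of the two sides at B3LYP/6-31G(d)//B3LYP-D3(BJ)/def2-SVP in the gas phase that comes to -44.5 kcal/mol. The next name has a reaction energy in electronic energy between the separate, relaxed molecules of the two sides at M06-2X/6-31G(d)//B3LYP-D3(BJ)/def2-SVP in the gas phase that comes to -50.8 kcal/mol. With its other basis set I write down a reaction energy in electronic energy between the separate, relaxed molecules of the two sides at M06-2X/def2-TZVP//B3LYP-D3(BJ)/def2-SVP in the gas phase that comes to -50.9 kcal/mol. The third name has a reaction energy in electronic energy between the separate, relaxed molecules of the two sides at PBE0-D3(BJ)/def2-SVP//B3LYP-D3(BJ)/def2-SVP in the gas phase that comes to -50.0 kcal/mol. I finish this list with a reaction energy in electronic energy between the separate, relaxed molecules of the two sides at PBE0-D3(BJ)/def2-TZVP//B3LYP-D3(BJ)/def2-SVP in the gas phase that comes to -48.4 kcal/mol.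

That leaves the third question, and I go through the levels in the same order.

Going from B3LYP-D3(BJ)/def2-SVP to B3LYP/6-31G(d)//B3LYP-D3(BJ)/def2-SVP, in electronic energy in the gas phase, raises the barrier, counted from the reactant at its lowest located minimum, by 1.8 kcal/mol. Next, going from B3LYP-D3(BJ)/def2-SVP to M06-2X/6-31G(d)//B3LYP-D3(BJ)/def2-SVP, in electronic energy in the gas phase, moves the barrier, counted from the reactant at its lowest located minimum, by 0.3 kcal/mol, which counts as about the same. With the other basis set, going from B3LYP-D3(BJ)/def2-SVP to M06-2X/def2-TZVP//B3LYP-D3(BJ)/def2-SVP, in electronic energy in the gas phase, moves the barrier, counted from the reactant at its lowest located minimum, by 0.6 kcal/mol, which counts as about the same. For the third name, going from B3LYP-D3(BJ)/def2-SVP to PBE0-D3(BJ)/def2-SVP//B3LYP-D3(BJ)/def2-SVP, in electronic energy in the gas phase, lowers the barrier, counted from the reactant at its lowest located minimum, by 1.1 kcal/mol. And with its other basis set, going from B3LYP-D3(BJ)/def2-SVP to PBE0-D3(BJ)/def2-TZVP//B3LYP-D3(BJ)/def2-SVP, in electronic energy in the gas phase, lowers the barrier, counted from the reactant at its lowest located minimum, by 1.7 kcal/mol.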